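The ring of atoms in which the bonds change can be traced in the reaction as drawn: `[CH:7]#[N+:4][O-:9].COC(=O)[C:1](Br)=[CH2:6]>>COC(=O)[C@:1]1(Br)[CH:7]=[N:4][O:9][CH2:6]1`. At the saddle point the reacting atoms form a ring of five atoms: C7, N4 and O9 from one partner, C1 and C6 from the other.

What does each partner bring to that ring? In `[CH:7]#[N+:4][O-:9]`, C7 bears one hydrogen and is triple-bonded to N4. N4 carries a formal positive charge and O9, bonded to N4, a formal negative charge. In `[CH2:6]=[C:1](Br)C(=O)OC`, C1 bears a bromine and the methyl ester group, and is double-bonded to C6, a methylene end.

Which new bonds close the ring? The carbon end of the three-atom unit meets the substituted alkene carbon: C7-C1 forms. The oxygen end meets the methylene end: O9-C6 forms. Two bonds form and none breaks, and both new bonds belong to the same step.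

What becomes of the multiple bonds? C7-N4 drops to a double bond. C1-C6 drops to a single bond. The two formal charges of the three-atom unit are absent from the product as drawn.

What does the product look like? In `COC(=O)[C@:1]1(Br)[CH:7]=[N:4][O:9][CH2:6]1` a ring of five atoms runs from C1 through C7, N4, O9 and C6 back to C1. C1 is now a stereocentre, and it still holds the bromine and the ester group. C7 keeps its hydrogen, and O9 stands between N4 and C6.

How high is the barrier to this step?

Each number in a solvent rests on single points at the gas-phase geometries, in electronic energy at B3LYP-D3(BJ)/def2-SVP, and is set against the gas phase; the barrier is counted from the complex of the two partners; up to 0.5 kcal/mol counts as about the same. The calculation finds a barrier of 15.7 kcal/mol in the gas phase.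

In the conductor-like model acetonitrile raises the barrier by 0.7 kcal/mol and toluene raises it by 0.4 kcal/mol: the second counts as about the same as in the gas phase. In SMD acetonitrile raises the barrier by 0.3 kcal/mol and toluene raises it by 0.2 kcal/mol: both count as about the same as in the gas phase. Which of the two continuum models is used, the conductor-like one or SMD, moves the barrier by no more than 0.5 kcal/mol for either solvent.

By charge is meant the IAO charge. The labelled atoms are C7, N4 and O9 of the three-atom unit and C1 and C6 of the alkene; at them C7-C1 and O9-C6 form, C7-N4 drops to a double bond and C1-C6 drops to a single bond. Signs aside, the labelled atoms bear 0.29 e less charge at the transition state than at the reactant end of the path. Take 100 steps computed alike whose labelled atoms bear over 0.10 e less charge, signs aside, at the transition state: acetonitrile in the conductor-like model lowers the barrier in 31 of them, leaves it about the same in 36 and raises it in 33; this step is among the 33 with the higher barrier; in SMD acetonitrile leaves this step's barrier about the same.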